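Start with what sits on the reacting atoms in `o1[cH:9][cH:5][cH:8][cH:3]1.Fc1ccc([CH:7]=[O:4])cc1>>Fc1ccc([C@@H:7]2[C@@H:9]3O[C@@H:3]([CH:8]=[CH:5]3)[O:4]2)cc1`: C9 and C3 of the furan ring each carry one hydrogen and flank the ring oxygen, while C7 of the aldehyde carries one hydrogen and a benzene ring with fluorine para to the aldehyde group.

As drawn, from left to right, this step is a hetero-Diels-Alder reaction of a diene with a heterodienophile.

Who are the partners? The diene is furan, `[cH:8]1[cH:5][cH:9]o[cH:3]1`, with C5 and C8 lying between its two ends, C9 and C3. The heterodienophile is `[O:4]=[CH:7]c1ccc(F)cc1`, in which O4 is doubly bonded to C7 and has no other neighbour.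

Which bonds are new on the product side? Two: C9-C7 and C3-O4. And what is gone? Three double bonds: C7-O4, C9-C5 and C8-C3 each drop to a single bond. C5-C8 rises to a double bond.

What do you have on the right? The product, `Fc1ccc([C@H:7]2[O:4][C@@H:3]3[CH:8]=[CH:5][C@H:9]2O3)cc1`, is a bicycle with C9 and C3 as its bridgeheads, linked by the ring oxygen, by C5 and C8, and by C7 and O4. C3 now carries two oxygens, the ring oxygen and O4. The drawing fixes the configuration at C7, C9 and C3.

Both levels are run on one set of geometries, from B3LYP-D3(BJ)/def2-SVP; each reaction energy is taken between the separate, relaxed molecules of the two sides; the comparison is of electronic energies in the gas phase.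

The reaction energy of this step is 11.0 kcal/mol at B3LYP-D3(BJ)/def2-SVP, 14.8 kcal/mol at B3LYP-D3(BJ)/def2-TZVP; the shift is +3.8 kcal/mol.

Within the class, over 648 counted steps, the median shift is +6.6 kcal/mol, with eight of ten between +4.2 kcal/mol and +7.8 kcal/mol; among those counted, this step lies under that span.

For a further step of this class, the estimate of the reaction energy at B3LYP-D3(BJ)/def2-TZVP is the value at B3LYP-D3(BJ)/def2-SVP plus 6.6 kcal/mol, give or take 2.4 kcal/mol, that span's farthest reach from its median; it is the shift's spread that the margin measures: how near either level comes to the true value is another matter.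

This step by the rule: 11.0 kcal/mol plus 6.6 kcal/mol comes to 17.6 kcal/mol, against 14.8 kcal/mol at B3LYP-D3(BJ)/def2-TZVP, a gap of 2.8 kcal/mol, outside the margin. B3LYP-D3(BJ)/def2-TZVP puts this step's reaction energy too high: on the same geometries ωB97M-V/def2-TZVP gives +5.5 kcal/mol.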